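Notes on this step, for later use. The reaction as drawn: `Clc1ccc(/[CH:8]=[S+:6]/[O-:9])cc1.C[C:3]#[C:5]CC#N>>C[C:3]1=[C:5](CC#N)[O:9][S:6][C@H:8]1c1ccc(Cl)cc1`. C8 carries a hydrogen and the chlorophenyl ring, and it is doubly bonded to S6, which carries O9. S6 holds the formal positive charge and O9 the formal negative one. On the alkyne, C3 bears the methyl group and C5 the cyanomethyl group. Two new bonds must form, C8-C3 and O9-C5. C8-S6 drops to a single bond. C3-C5 is triple on the left and double on the right. The product ring has five atoms, with sulfur and oxygen side by side.

The step drawn here, read from left to right, is a 1,3-dipolar cycloaddition of a sulfine (a thiocarbonyl oxide) to an alkyne.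

The forecaster reasoned that the unactivated internal alkyne would be a sluggish partner. The forecaster thought the oxygen end of the sulfine would form its bond reluctantly. The aryl group on C8 should cost something as the alkyne comes in. Against this, the forecaster argued that the sulfine would already be well disposed for the addition. From these points it guessed a figure for the barrier. For the overall change, the forecaster reasoned that a triple bond and the carbon-sulfur double bond would be traded for two new bonds and a ring double bond. It thought the weak sulfur-oxygen single bond and the ring would hold back the energy released, but it expected the loss of the alkyne to leave the step strongly downhill.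

Energies are given in electronic energy at ωB97M-V/def2-TZVP//B3LYP-D3(BJ)/def2-SVP in the gas phase, unless something else is named, and a barrier is counted from the separated molecules. The saddle point stands at a barrier of 17.8 kcal/mol in electronic energy above the separated molecules at ωB97M-V/def2-TZVP//B3LYP-D3(BJ)/def2-SVP in the gas phase. On the height of this climb, the blind forecast of 22.0 kcal/mol for the barrier in electronic energy above the separated molecules at ωB97M-V/def2-TZVP//B3LYP-D3(BJ)/def2-SVP in the gas phase lies 4.2 kcal/mol over the calculated value.

Now the level of theory. On the geometries optimised at B3LYP-D3(BJ)/def2-SVP, the saddle point's and those of the minima on both sides, the barrier in electronic energy above the separated molecules in the gas phase comes to 8.0 kcal/mol at B3LYP-D3(BJ)/def2-SVP, 15.8 kcal/mol at B3LYP-D3(BJ)/def2-TZVP, 7.7 kcal/mol at PBE0-D3(BJ)/def2-SVP and 17.8 kcal/mol at ωB97M-V/def2-TZVP. Next, the shifts. Set against B3LYP-D3(BJ)/def2-SVP, B3LYP-D3(BJ)/def2-TZVP//B3LYP-D3(BJ)/def2-SVP raises the barrier, counted from the separated molecules, by 7.8 kcal/mol, both in electronic energy in the gas phase. Then the second comparison: set against B3LYP-D3(BJ)/def2-SVP, PBE0-D3(BJ)/def2-SVP//B3LYP-D3(BJ)/def2-SVP moves the barrier, counted from the separated molecules, by 0.3 kcal/mol, which counts as about the same, both in electronic energy in the gas phase.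

Where does the step lead? The step delivers a reaction energy of -45.6 kcal/mol in electronic energy between the minima at the two ends of the path at ωB97M-V/def2-TZVP//B3LYP-D3(BJ)/def2-SVP in the gas phase. The calculation also has a reaction energy of -51.4 kcal/mol in electronic energy between the minima at the two ends of the path at B3LYP-D3(BJ)/def2-SVP in the gas phase. Next comes a reaction energy of -52.6 kcal/mol in electronic energy between the separate, relaxed molecules of the two sides at ωB97M-V/def2-TZVP//B3LYP-D3(BJ)/def2-SVP in the gas phase. The blind forecast of -33.0 kcal/mol for the reaction energy in electronic energy between the separate, relaxed molecules of the two sides at ωB97M-V/def2-TZVP//B3LYP-D3(BJ)/def2-SVP in the gas phase lies 19.6 kcal/mol over the calculated value.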